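What can be read off the drawings before any energy is asked for? The diene `Cl[C:2]1=[CH:7][CH:3]=[CH:9]C1` is a five-membered ring with a chlorine on C2, while C7, C3 and C9 each bear a hydrogen. The alkene `[CH2:8]=[C:6](Br)C(=O)OC` carries a bromine and a methyl ester group on C6, and C8 is a plain methylene end. C2-C6 forms and C9-C8 forms, giving `COC(=O)[C@]1(Br)C[C@@H]2C=C[C@@]1(Cl)C2`. At the transition state the reacting atoms make a ring of six, in the endo shape, with the ester carbonyl group s-cis to the C6-C8 double bond.

How high would one put the climb from the drawings alone? The forecaster reasoned that the ester group and the bromine make the alkene a willing partner for the diene, which should keep the barrier down. It reasoned that the bond between the two carbons that end up without hydrogen should cost something extra. For the reaction energy the forecaster argued that trading two pi bonds for two sigma bonds should release energy, and that the bicyclic frame and its neighbouring substituents should take some of it back.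

A number needs its convention stated: the level is ωB97M-V/def2-TZVP//B3LYP-D3(BJ)/def2-SVP in the gas phase and the energies are given in electronic energy, unless something else is named; a barrier is counted from the separated molecules. In that convention the saddle point shows a barrier of 12.0 kcal/mol in electronic energy above the separated molecules at ωB97M-V/def2-TZVP//B3LYP-D3(BJ)/def2-SVP in the gas phase. The blind forecast of 20.0 kcal/mol for the barrier in electronic energy above the separated molecules at ωB97M-V/def2-TZVP//B3LYP-D3(BJ)/def2-SVP in the gas phase lies 8.0 kcal/mol over the calculated value. The product side comes with a -31.3 kcal/mol reaction energy in electronic energy between the separate, relaxed molecules of the two sides at ωB97M-V/def2-TZVP//B3LYP-D3(BJ)/def2-SVP in the gas phase. On the energy of reaction, the blind forecast of -30.0 kcal/mol for the reaction energy in electronic energy between the separate, relaxed molecules of the two sides at ωB97M-V/def2-TZVP//B3LYP-D3(BJ)/def2-SVP in the gas phase lies 1.3 kcal/mol over the calculated value and counts as a hit.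

Is that the only barrier this saddle point has? Which kind of energy is meant has to be known. With vibrations in their ground state the calculation has a barrier of 13.6 kcal/mol in electronic energy with zero-point energy above the separated molecules at ωB97M-V/def2-TZVP//B3LYP-D3(BJ)/def2-SVP in the gas phase. Thermal terms lead to a barrier of 13.1 kcal/mol in enthalpy above the separated molecules at ωB97M-V/def2-TZVP//B3LYP-D3(BJ)/def2-SVP in the gas phase. The free energy of activation is the difference in free energy between the transition state and the chosen starting point, the quantity that enters a rate expression. The harmonic treatment yields a barrier of 27.4 kcal/mol in free energy (harmonic, 1 atm) above the separated molecules at ωB97M-V/def2-TZVP//B3LYP-D3(BJ)/def2-SVP in the gas phase. Which standard state applies? Changing it leaves a barrier of 25.5 kcal/mol in free energy (harmonic, 1 M) above the separated molecules at ωB97M-V/def2-TZVP//B3LYP-D3(BJ)/def2-SVP in the gas phase. How are the low modes handled? The other treatment has a barrier of 26.1 kcal/mol in free energy (low modes after Grimme, 1 M) above the separated molecules at ωB97M-V/def2-TZVP//B3LYP-D3(BJ)/def2-SVP in the gas phase.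

From where is the count taken? The two partners form a complex, and from there the same saddle point has a barrier of 18.3 kcal/mol in electronic energy above the complex of the two partners at ωB97M-V/def2-TZVP//B3LYP-D3(BJ)/def2-SVP in the gas phase. In free energy that starting point goes with a barrier of 21.8 kcal/mol in free energy (harmonic, 1 M) above the complex of the two partners at ωB97M-V/def2-TZVP//B3LYP-D3(BJ)/def2-SVP in the gas phase.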